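On seeing the two structures the forecaster thought that nitrous oxide would be a reluctant dipole and that the linear molecule would have to bend on its way to the ring. The step drawn here, read from left to right, is a 1,3-dipolar cycloaddition of nitrous oxide to an alkene. Partner A is `[N-:4]=[N+:5]=[O:1]`, which bears O1, N4 and N5, and partner B is `[CH2:6]=[C:8](COC)C(=O)OC`, which bears C6 and C8. In partner A the chain runs N4, N5, O1, and its two end atoms are the ones that bond to the alkene. In partner B, C6 is a methylene end, while C8 bears the ester group and the methoxymethyl group. O1 bonds to C6 and N4 bonds to C8, and these are the two new bonds of the step. C6-C8 drops to a single bond, and O1-N5 is a single bond in the drawn product. The product is a five-membered ring of C6, C8, N4, N5 and O1, and C8 ends up with four neighbours other than hydrogen: N4, C6, the ester carbon and the methoxymethyl carbon.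

The forecaster reasoned that the frontier orbitals of nitrous oxide would sit far from those of a simple alkene. It reasoned that the ester group would lower the acceptor orbital of the alkene somewhat and that this would help. The forecaster judged that this help would leave the step a reluctant one. It also expected the cost of bringing two molecules together to enter the free energy of activation. The forecaster inferred a definite figure for the free-energy barrier from these points.

For the transition state, the forecaster expected N4-C8 to be the longer of the two forming bonds. It argued that C8 would be stabilised by the ester group. The methylene carbon C6 should be the more accessible site and the more electrophilic one, which would give the shorter O1-C6 distance. The forecaster judged that both distances would lie roughly midway between the separated molecules and the finished ring. It reasoned that the gain from ring formation would arrive only later on the path. The forecaster concluded that the transition state would be central.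

Turning to the calculation, the level is ωB97M-V/def2-TZVP//B3LYP-D3(BJ)/def2-SVP in the gas phase and the energies are given in free energy (low modes after Grimme, 1 M), unless something else is named; a barrier is counted from the separated molecules. How do the frontier orbitals of the two molecules line up? Partner A has the HOMO of partner A at -9.4 eV at B3LYP-D3(BJ)/def2-SVP and the LUMO of partner A at -0.5 eV at B3LYP-D3(BJ)/def2-SVP. Partner B has the HOMO of partner B at -7.0 eV at B3LYP-D3(BJ)/def2-SVP and the LUMO of partner B at -1.5 eV at B3LYP-D3(BJ)/def2-SVP. Across the two molecules, the gap from the HOMO of partner A to the LUMO of partner B at B3LYP-D3(BJ)/def2-SVP, 7.9 eV, is larger than the gap from the HOMO of partner B to the LUMO of partner A at B3LYP-D3(BJ)/def2-SVP, 6.5 eV.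

The barrier can now be assembled from its parts: the cost of deforming each molecule and the interaction between the deformed molecules. The electronic distortion energy of partner B at B3LYP-D3(BJ)/def2-SVP in the gas phase, 10.6 kcal/mol, is smaller than that of partner A, 33.6 kcal/mol. Against these costs stands an electronic interaction energy of -20.0 kcal/mol between the two distorted partners at the transition state at B3LYP-D3(BJ)/def2-SVP in the gas phase. The 33.6 kcal/mol of electronic energy to distort partner A, the 10.6 kcal/mol of electronic energy to distort partner B and the electronic interaction energy of -20.0 kcal/mol between them add up to the barrier of 24.2 kcal/mol in electronic energy above the separated molecules at B3LYP-D3(BJ)/def2-SVP in the gas phase. The step as a whole then has a barrier in free energy (low modes after Grimme, 1 M) above the separated molecules at ωB97M-V/def2-TZVP//B3LYP-D3(BJ)/def2-SVP in the gas phase that comes to 40.1 kcal/mol. The blind forecast of 39.0 kcal/mol for the barrier in free energy (low modes after Grimme, 1 M) above the separated molecules at ωB97M-V/def2-TZVP//B3LYP-D3(BJ)/def2-SVP in the gas phase came out 1.1 kcal/mol too low, which counts as a hit. The overall step comes with a 4.0 kcal/mol reaction energy in free energy (low modes after Grimme, 1 M) between the separate, relaxed molecules of the two sides at ωB97M-V/def2-TZVP//B3LYP-D3(BJ)/def2-SVP in the gas phase.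

The geometry comes next. The path runs in one stage. The optimised structure of the transition state has O1-C6 measuring 1.98 Å at the transition state. The forecast of 2.10 Å for O1-C6 came out 0.12 Å too long, which counts as a hit. For the other forming bond the same structure has N4-C8 measuring 2.08 Å. The forecast of 2.30 Å for N4-C8 came out 0.22 Å too long. The finished ring has O1-C6 measuring 1.44 Å at the product end of the path and N4-C8 measuring 1.49 Å.

What remains is the look of the transition state. By bond order is meant the Wiberg bond order in the IAO basis, by charge the IAO charge, at B3LYP-D3(BJ)/def2-SVP. The two forming bonds show an O1-C6 bond order of 0.40 at the transition state and an N4-C8 bond order of 0.39. Beside these stand an O1-N5 bond order of 1.38, a C6-C8 bond order of 1.42 and an N4-N5 bond order of 2.12. Measured against the two ends of the path, O1-C6 has made 43% of its change in bond order, and N4-C8 has made 41% of its change in bond order. The two forming bonds have made 42% of their change in bond order on average. The blind forecast that the transition state would be central holds: this is a central transition state.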